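The ring in which the bonds change at the saddle point holds five atoms, and the reaction that assembles it is `Cl[C:8]#[N+:2][O-:6].FC(F)(F)[N:1]=[CH2:9]>>FC(F)(F)[N:1]1[C:8](Cl)=[N:2][O:6][CH2:9]1`. Three of those atoms belong to `Cl[C:8]#[N+:2][O-:6]`: C8, which carries the chlorine, N2 and O6. As drawn, C8 and N2 share a triple bond, N2 bears a positive formal charge and O6 a negative one, and O6 is bonded to N2 alone. The other two belong to `FC(F)(F)[N:1]=[CH2:9]`: N1, which carries the trifluoromethyl group, and C9, a methylene end, joined to N1 by a double bond. Each partner thus offers two ends to the other: C8 and O6 on one side, N1 and C9 on the other. The product shows how they pair. `FC(F)(F)[N:1]1[C:8](Cl)=[N:2][O:6][CH2:9]1` is a five-membered ring that runs N1, C8, N2, O6, C9 and back to N1. Reading that ring against the two reactants, C8-N1 forms and O6-C9 forms, and these are the two new bonds of the step. No bond is drawn as breaking outright. C8-N2 drops to a double bond, and that double bond stays in the ring with the chlorine still on C8. N1-C9 drops to a single bond, which leaves N1 with three single bonds: to C8, to C9 and to the trifluoromethyl group. O6 now has two single bonds, to N2 and to C9, and the formal charges of the reactant are gone from N2 and O6. How high is the barrier of this one step?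

Each number in a solvent rests on single points at the gas-phase geometries, in electronic energy at B3LYP-D3(BJ)/def2-SVP, and is set against the gas phase; the barrier is counted from the complex of the two partners; up to 0.5 kcal/mol counts as about the same. For this step the calculation gives a barrier of 10.5 kcal/mol in the gas phase. The bonds to the chlorine on C8 and to the trifluoromethyl group on N1 stay as drawn. In acetonitrile the conductor-like model raises the barrier by 1.0 kcal/mol and SMD raises it by 0.4 kcal/mol: the second counts as about the same as in the gas phase. C9 keeps its two hydrogens on both sides of the reaction. In toluene the conductor-like model raises the barrier by 0.5 kcal/mol and SMD raises it by 0.2 kcal/mol: both count as about the same as in the gas phase. In the conductor-like model the barrier comes out about the same in acetonitrile and in toluene: 0.5 kcal/mol apart. The charges are IAO charges. The labelled atoms are C8, N2 and O6 of `[O-:6][N+:2]#[C:8]Cl` and N1 and C9 of `[CH2:9]=[N:1]C(F)(F)F`, and at them C8-N1 and O6-C9 form, C8-N2 drops to a double bond, N1-C9 drops to a single bond, and O6-N2 is drawn single on both sides. Signs aside, the labelled atoms bear 0.22 e less charge at the transition state than at the reactant end of the path. In every 100 steps computed alike whose labelled atoms bear over 0.10 e less charge, signs aside, at the transition state, acetonitrile in the conductor-like model lowers the barrier in 31, raises it in 34 and leaves it about the same in 35: this step belongs to the 34 with the higher barrier; in SMD acetonitrile leaves this step's barrier about the same.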